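`COC(=O)c1ccc([C@H:6]2[CH:4]=[C:5](C(F)(F)F)[O:7]2)cc1`

Student: What does it take to open the ring in this molecule?

Tutor: How far has O7-C6 stretched at the top of the climb, and how high is that top? Let us begin with the drawing: `COC(=O)c1ccc([C@H:6]2[CH:4]=[C:5](C(F)(F)F)[O:7]2)cc1>>COC(=O)c1ccc(/[CH:6]=[CH:4]/[C:5](C(F)(F)F)=[O:7])cc1`.

On the left stands a ring of four atoms, one oxygen and three carbons. O7 is bonded to C5 and C6. C6 carries a hydrogen and a benzene ring bearing the methyl ester group, C5 carries the trifluoromethyl group, and C4 carries a hydrogen and is double-bonded to C5. On the right the ring is gone. O7-C6 breaks, O7-C5 rises to a double bond, C4-C6 rises to a double bond, and C5-C4 drops to a single bond.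

The step drawn here, read from left to right, is a four-electron ring opening of a 2H-oxete.

Two things stay open. What state are these bonds in at the transition state, and what happens to the charge on the two atoms of the breaking bond? A word on terms: by bond order is meant the Wiberg bond order in the IAO basis, by charge the IAO charge, at B3LYP-D3(BJ)/def2-SVP.

Take the breaking bond. The calculation shows O7-C6 measuring 1.48 Å at the reactant end of the path, then O7-C6 measuring 1.98 Å at the transition state. How much of that bond remains there? The optimised structure has an O7-C6 bond order of 0.49, and O7-C6 has covered 49% of the way to its product bond order. And the bonds around the ring? At the same point we find an O7-C5 bond order of 1.32, a C4-C6 bond order of 1.16 and a C5-C4 bond order of 1.54.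

Does O7 take up electrons as the bond stretches, or does C6 give them up? O7 goes from a charge of -0.37 e on O7 at the reactant end of the path to a charge of -0.43 e on O7 at the transition state. C6 goes from a charge of 0.11 e on C6 at the reactant end of the path to a charge of 0.09 e on C6 at the transition state.

Where between the two ends does this structure lie? This is a central transition state. Does anything interrupt the way there? The path has a single stage.

Now for the height of the climb. Here, unless something else is named, an energy here is a free energy (harmonic, 1 atm) at ωB97M-V/def2-TZVP on geometries from B3LYP-D3(BJ)/def2-SVP in the gas phase, and a barrier is counted from the minimum at the reactant end of the path. Opening this ring takes a barrier in free energy (harmonic, 1 atm) above the minimum at the reactant end of the path at ωB97M-V/def2-TZVP//B3LYP-D3(BJ)/def2-SVP in the gas phase that comes to 19.3 kcal/mol. And where does the step end? The open-chain ketone comes with a reaction energy of -28.2 kcal/mol in free energy (harmonic, 1 atm) between the minima at the two ends of the path at ωB97M-V/def2-TZVP//B3LYP-D3(BJ)/def2-SVP in the gas phase.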